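What sits on the reacting atoms as drawn? The reaction is `CC[S@:8](=O)c1c(F)c(F)c(F)c(F)c1F.C[C:3](=[O:6])[O:4][OH:9]>>CC[S@:8](=O)(c1c(F)c(F)c(F)c(F)c1F)=[O:9].C[C:3]([OH:6])=[O:4]`. In the sulfoxide `CC[S@:8](=O)c1c(F)c(F)c(F)c(F)c1F`, S8 bears an ethyl group, one oxygen atom and a benzene ring with five fluorine atoms, one on each remaining ring carbon. In the peracid `C[C:3](=[O:6])[O:4][OH:9]`, C3 bears a methyl group, the doubly bound O6 and the singly bound O4; O4 is joined to O9, and O9 bears H9. The step drawn here, read from left to right, is an oxidation of a sulfoxide to a sulfone by a peracid. The barrier is computed for the neutral sulfoxide and the neutral peracid in the gas phase, so it gives no rate, and this step alone does not show how a sulfoxide compares with its sulfide.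

Which atom of the peracid ends up on the sulfur? It is O9, the outer oxygen of the peroxide link, the one that bears H9. S8 has no bond to O9 on the left of the arrow and one on the right: S8-O9 forms.

What does O9 give up? On the left it is bonded to O4 and to H9, and on the right to neither. O9-O4 breaks, and O9-H9 breaks.

Where does H9 end up? It stands on O6 on the right of the arrow: H9-O6 forms. At C3, the two oxygen atoms trade their drawn bonds: C3-O6 drops to a single bond, and O4-C3 rises to a double bond.

What is new in the products? The sulfone `CC[S:8](=O)(=[O:9])c1c(F)c(F)c(F)c(F)c1F` has O9 as a second oxygen atom on S8, drawn doubly bound. The carboxylic acid `C[C:3](=[O:4])[OH:6]` has the former H9 on O6 and its carbonyl oxygen in O4.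

In this class two molecules meet at the saddle point; level, geometries and harmonic frequencies: B3LYP-D3(BJ)/def2-SVP; ideal gases, 298.15 K, 1 atm each; barriers count from the separated molecules. From electronic to Gibbs free energy a barrier adds three changes: zero-point energy, thermal enthalpy, and entropy times minus the temperature. The electronic barrier of this step, 10.8 kcal/mol, becomes 22.4 kcal/mol in free energy: the correction amounts to +11.6 kcal/mol. Taken alone the entropy term amounts to +11.7 kcal/mol; joining two freely moving molecules into one unit at the saddle point trades translation and rotation for vibration. The class is counted over 53 steps: their median correction is +11.0 kcal/mol, and four in five of them fall between +10.4 kcal/mol and +11.7 kcal/mol; the step told here lies inside that range. An estimate for a further step of the class: its electronic barrier and 11.0 kcal/mol on top, give or take 0.7 kcal/mol; at least four counted steps in five bear that out. The rule's answer for this step is 21.8 kcal/mol, the calculated barrier 22.4 kcal/mol; they part by 0.6 kcal/mol: inside the margin.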